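`C[Si](C)(C)O[C:6]1=[CH:7][CH2:4][O:1][S@@:2](=O)[CH2:9]1`

The ring in which the bonds change is the six-membered ring of the reactant, which runs from C6 through C7, C4, O1, S2 and C9 back to C6. The reaction as drawn is `C[Si](C)(C)O[C:6]1=[CH:7][CH2:4][O:1][S@@:2](=O)[CH2:9]1>>C[Si](C)(C)O[C:6]([CH:7]=[CH2:4])=[CH2:9].O=[S:2]=[O:1]`. As drawn, from left to right, this step is a retro-hetero-Diels-Alder loss of sulfur dioxide from a sultine to a diene.

The sultine `C[Si](C)(C)O[C:6]1=[CH:7][CH2:4][O:1][S@@:2](=O)[CH2:9]1` holds one double bond in that ring, between C6 and C7. S2 is bonded to O1 and C9 within the ring and carries a further oxygen outside it, drawn with a double bond, and S2 is drawn as a stereocentre. O1 links S2 to C4 and bears no other group. C4 is a methylene group between O1 and C7, and C9 is a methylene group between S2 and C6. C7 bears one hydrogen. C6 bears no hydrogen: its substituent is the trimethylsilyloxy group, an oxygen joined to a silicon atom with three methyl groups. That group therefore stands on a reacting atom, with C7 and C9 as the two neighbours of its carbon.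

One molecule gives two here: the diene `[CH2:4]=[CH:7][C:6](=[CH2:9])O[Si](C)(C)C` and sulfur dioxide `O=[S:2]=[O:1]`. Two bonds break, the carbon-sulfur bond C9-S2 and the carbon-oxygen bond C4-O1, and these are the two links between the sulfur unit and the four-carbon chain. No bond is drawn between two atoms that were unbonded in the reactant; the remaining changes are changes of order along bonds already present. C9-C6 rises to a double bond. C7-C4 rises to a double bond. C6-C7 drops to a single bond. O1-S2 rises to a double bond. C4 and C9 thereby become the two methylene ends of the diene, and the trimethylsilyloxy group stays on C6, an inner carbon of that diene. S2 keeps its outer oxygen, which joins O1 as the second oxygen of sulfur dioxide, and the stereocentre at S2 is gone from the products. At the saddle point the reacting atoms form a ring of six atoms, and the shape is exo.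

How far a bond has come means the share that it has made of its change in Wiberg bond order between the path's two ends; energies are electronic, at B3LYP-D3(BJ)/def2-SVP, in the gas phase, counted from the minimum at the reactant end of the path. The step has a barrier of 14.5 kcal/mol and a reaction energy of +2.1 kcal/mol. At the saddle point C9-S2 measures 2.21 Å (bond order 0.48) and C4-O1 measures 1.99 Å (bond order 0.39). 52%: so far, on the mean, the two breaking bonds have come at the saddle point; over 85 steps of the class, computed alike, the median is 55%, and the middle eight tenths run from 52% to 57%: this step lies at the lower edge of that span, within a point of its end. Of these steps the half with a reaction energy of +7.3 kcal/mol or under has its saddle points at a median of 54%, the other half at 57%: in this class the bonds have come less far at the saddle points of the less uphill steps; this step is of the less uphill half. Three classes computed alike, in the order of their median reaction energies, each with that median and with the median of how far the bonds have come at its saddle points: 126 steps of the kind a 1,3-dipolar cycloaddition of an azomethine imine to an alkene: -37.4 kcal/mol, 31%; 68 steps of the kind a [2+2] cycloaddition of two ketenes to a cyclobutane-1,3-dione: -27.8 kcal/mol, 39%; this step's own class, 85 steps: +7.3 kcal/mol, 55%. Within 3 points of the median of this step's class: there lie eight of ten or more of its steps, and so much a next step of the class has to allow for; less far the less uphill that next step is.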